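The structures as drawn are `C[N+:8]([C-:2](c1cccc(C(F)(F)F)c1)[CH:6]=[CH2:5])=[CH2:9]>>C[N:8]1[C:2](c2cccc(C(F)(F)F)c2)=[CH:6][CH2:5][CH2:9]1`, and the groups on and next to the reacting atoms can be read directly from them. The step drawn here, read from left to right, is a 1,5-electrocyclisation of a C-vinyl azomethine ylide. In the reactant, C2 carries a formal negative charge and has three neighbours: the nitrogen N8, a phenyl ring with a trifluoromethyl group in the meta position, and the vinyl carbon C6. C6 bears one hydrogen and is double-bonded to C5, the methylene end of that vinyl group. N8 carries the formal positive charge; besides C2, it bears a methyl group and is double-bonded to C9, a second methylene end. The chain C9, N8, C2, C6, C5 runs through five atoms, and its two ends are the carbons that must meet. Nothing but hydrogen sits on C5, C6 or C9. The aryl ring and the methyl group stay in place on C2 and N8, and neither has a bond on the list of changes as drawn. In the step, the new bond C9-C5 forms between the two methylene ends. N8-C9 drops to a single bond, C6-C5 drops to a single bond, and C2-C6 rises to a double bond. The product is a five-membered ring with one nitrogen, and it carries no formal charges. In that ring, C2 bears the aryl ring and the new double bond to C6, while N8 bears the methyl group. The geometries come from B3LYP-D3(BJ)/def2-SVP; the barriers, electronic energies in the gas phase, count from the reactant at its lowest located minimum. From M06-2X/def2-TZVP to ωB97M-V/def2-TZVP this step's barrier goes from 11.6 kcal/mol to 9.5 kcal/mol: by -2.1 kcal/mol. That move has a median of -1.7 kcal/mol in its class (49 steps computed alike) and runs from -2.4 kcal/mol to -1.4 kcal/mol in eight of ten: this step lies inside that span. A next step of this class computed alike: its barrier at M06-2X/def2-TZVP plus the class's median, give or take 0.7 kcal/mol, is what to expect at ωB97M-V/def2-TZVP: it held in eight of ten or more of these steps. For this step too the sum came within the allowance: 9.9 kcal/mol, 0.4 kcal/mol from its barrier at ωB97M-V/def2-TZVP; taken as it is, the barrier at M06-2X/def2-TZVP misses that at ωB97M-V/def2-TZVP by 2.1 kcal/mol; this step is one of the 49 steps counted.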